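The forecaster saw two drawn structures, the bonds that change, and the level and medium of the calculation to come. It saw no energy, no length and no bond order.

What do the structures show? The reactant `C=[C:8]1[O:6][N:1]=[C:3]1N` is a ring of four atoms: C8, O6, N1 and C3. C8 carries an exocyclic methylene group, and C3 carries an amino group. In the product `C=[C:8]=[C:3](N)[N:1]=[O:6]` the ring is gone. C8-O6 breaks. C3-C8 rises to a double bond, so C8 becomes the middle carbon of an allene. C3-N1 drops to a single bond, and O6-N1 rises to a double bond, which leaves a nitroso group on C3.

How high should the climb be? The forecaster reasoned that opening so small and so unsaturated a ring would set energy free. It thought that the amino group would push electrons toward the new double bond and the nitroso group, and that this should steady the transition state. The forecaster argued that C8 is trigonal from the start, so that its change to an allene centre should cost little. From these points it expected a barrier below that of a plain saturated ring of the same size.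

Where should the transition state lie? The forecaster pictured the breaking bond as clearly stretched beyond a single bond, while it expected the new double bonds to be only partly made. It judged that such a transition state should be called central.

Now the geometry. In the optimised structures the breaking bond appears as C8-O6 measuring 1.38 Å at the reactant end of the path and C8-O6 measuring 2.00 Å at the transition state. On this distance, the forecast of 2.00 Å for C8-O6 was exactly right, which counts as a hit. The vibration that belongs to the saddle point has a single imaginary frequency of 666i cm-1, and the path has a single stage.

How far have the bonds come at that point? A word on definitions is needed here: the charges are IAO charges and the bond orders are of Wiberg's kind, in the IAO basis, at B3LYP-D3(BJ)/def2-SVP. The saddle point shows a C8-O6 bond order of 0.50 at the transition state, and C8-O6 has made 57% of its change in bond order. Around the ring of four reacting atoms stand a C3-C8 bond order of 1.27, a C3-N1 bond order of 1.38 and an O6-N1 bond order of 1.41. The two ends of the breaking bond can be followed by their charges. Carbon has a charge of 0.20 e on C8 at the reactant end of the path and a charge of 0.09 e on C8 at the transition state. Oxygen has a charge of -0.28 e on O6 at the reactant end of the path and a charge of -0.27 e on O6 at the transition state. As for the place of the saddle point along the path, the blind forecast that the transition state would be central holds: the transition state is central.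

What remains is the energy. The convention is this: barriers are counted from the minimum at the reactant end of the path; unless something else is named they are given in electronic energy, in the gas phase, at ωB97M-V/def2-TZVP//B3LYP-D3(BJ)/def2-SVP. Between reactant and product the calculation finds a reaction energy of 24.0 kcal/mol in electronic energy between the minima at the two ends of the path at ωB97M-V/def2-TZVP//B3LYP-D3(BJ)/def2-SVP in the gas phase. At this level the step is uphill, so the guess that opening the ring would set energy free does not hold. The ring opening has a barrier in electronic energy above the minimum at the reactant end of the path at ωB97M-V/def2-TZVP//B3LYP-D3(BJ)/def2-SVP in the gas phase that comes to 49.2 kcal/mol. The blind forecast of 22.0 kcal/mol for the barrier in electronic energy above the minimum at the reactant end of the path at ωB97M-V/def2-TZVP//B3LYP-D3(BJ)/def2-SVP in the gas phase was 27.2 kcal/mol too low.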